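`C[C:7]#[N+:1][O-:5].C/[N:8]=[CH:2]/CC(F)F`

The ring in which the bonds change has five atoms, C7, N1 and O5 from one molecule and C2 and N8 from the other, and the reaction as drawn is `C[C:7]#[N+:1][O-:5].C/[N:8]=[CH:2]/CC(F)F>>C[C:7]1=[N:1][O:5][C@H:2](CC(F)F)[N:8]1C`. As drawn, from left to right, this step is a 1,3-dipolar cycloaddition of a nitrile oxide to an imine. On the left stand two separate molecules. The nitrile oxide `C[C:7]#[N+:1][O-:5]` is drawn as a chain of C7, N1 and O5, with a triple bond between C7 and N1, a positive formal charge on N1 and a negative formal charge on O5. The imine `C/[N:8]=[CH:2]/CC(F)F` has a double bond between N8 and C2. On the right stands one neutral molecule, `C[C:7]1=[N:1][O:5][C@H:2](CC(F)F)[N:8]1C`, whose five-membered ring holds one oxygen, two nitrogens and two carbons. Two bonds form. C7-N8 joins the carbon end of the nitrile oxide to the imine nitrogen, and O5-C2 joins the oxygen end of the nitrile oxide to the imine carbon. C7-N1 drops to a double bond, and N8-C2 drops to a single bond. The formal charges on N1 and O5 are gone in the product. A methyl group sits on C7, and another sits on N8. C2 carries a hydrogen and a methylene group attached to a carbon bearing two fluorines. In the product C2 is a stereocentre, drawn as one configuration. A reaction energy here is the product side's energy less the reactant side's, taken between the separate, relaxed molecules of the two sides; a single level serves throughout, B3LYP-D3(BJ)/def2-SVP in the gas phase, for geometries and harmonic frequencies too; in this class two molecules become one. In electronic energy the reaction energy is -43.1 kcal/mol, with zero-point energy -38.6 kcal/mol: this step's correction comes to +4.5 kcal/mol. The correction is a change in zero-point energy, the energy that every vibration keeps even at absolute zero: where two molecules join, part of their translation and rotation turns into new vibrations, which add to the product side's zero-point energy. Whatever the class, over 22,029 computed steps in which two molecules become one, the largest with 28 non-hydrogen atoms, around a median of +4.5 kcal/mol, four in five of the corrections lie from +3.4 kcal/mol to +5.6 kcal/mol; for a similar step of a class not counted here: add 4.5 kcal/mol to its electronic reaction energy; margin 1.1 kcal/mol. That margin comes from the classes counted, most of them cycloadditions, and holds less often outside them. In this class by itself 74 steps are counted: a median correction of +4.1 kcal/mol, with four in five from +3.5 kcal/mol to +5.0 kcal/mol; the step told here stands inside that range. For a further step of the class: add 4.1 kcal/mol to its electronic reaction energy to obtain the one with zero-point energy; margin 0.9 kcal/mol (how far that range reaches from its median); neither margin says how accurate a reaction energy is at this level: each measures the spread of the correction. On this step the rule by the count of molecules gives -38.6 kcal/mol, which is the computed value to the tenth. The class's rule yields -43.1 kcal/mol plus 4.1 kcal/mol, that is -39.0 kcal/mol, and leaves 0.4 kcal/mol to the computed -38.6 kcal/mol: inside the class's margin of 0.9 kcal/mol; the nearer estimate is the coarser one.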